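`CC(=O)/[CH:5]=[N+:3](\C)[CH2-:1].NC(=O)[CH:6]=[CH2:9]`

On first sight of the two structures, the forecaster thought that the methylene carbon C1 should make the attack. Before you follow that thought, fix what is on the page. As drawn, from left to right, this step is a 1,3-dipolar cycloaddition of an azomethine ylide to an alkene. Partner A is `[CH2-:1]/[N+:3](C)=[CH:5]/C(C)=O`, which bears C1, N3 and C5, and partner B is `[CH2:9]=[CH:6]C(N)=O`, which bears C6 and C9.

Now read the drawings with me. In partner A the nitrogen N3 carries a methyl group and stands between two carbons: C1, a bare methylene end, and C5, which bears the acetyl group. In partner B the double bond runs between C9, a methylene end, and C6, which bears the amide group. Which atoms have to meet? C1 must bond to C6 and C5 must bond to C9, so two new bonds form and the C9-C6 and C5-N3 bonds drop to single bonds. The product has a five-membered ring containing the nitrogen.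

Back to the forecaster, who had no more than you have now. It reasoned that C1 would carry the bulk of the negative charge. It expected C5 to be the weaker attacker because the acetyl group would drain charge from that carbon. What would that mean for the geometry? The forecaster concluded that C1-C6 would be clearly shorter than C5-C9 at the transition state. And where on the path would that point lie? The forecaster pictured an early transition state, with the ylide keeping much of its delocalized character. How high would the pass be? The forecaster argued that the acetyl group would temper the ylide, but that the alkene would be a good partner. It assumed that the complex would already be held together by dipole contacts. The forecaster then guessed one figure for the barrier and one for each forming bond.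

Now open the calculation, and begin with the orbitals of the separate partners. For partner A you find the HOMO of partner A at -5.2 eV at B3LYP-D3(BJ)/def2-SVP and the LUMO of partner A at -1.5 eV at B3LYP-D3(BJ)/def2-SVP. For partner B the calculation places the HOMO of partner B at -6.9 eV at B3LYP-D3(BJ)/def2-SVP and the LUMO of partner B at -1.0 eV at B3LYP-D3(BJ)/def2-SVP. Which pairing of occupied and empty orbitals should you look at? Set the two against each other: the gap from the HOMO of partner B to the LUMO of partner A at B3LYP-D3(BJ)/def2-SVP, 5.4 eV, is larger than the gap from the HOMO of partner A to the LUMO of partner B at B3LYP-D3(BJ)/def2-SVP, 4.2 eV.

What about the path itself? The path has a single stage. Its saddle point is the endo transition state, with a single imaginary frequency of 307i cm-1. What moves in that mode? Of the stretching of the two forming bonds in the imaginary mode, C5-C9 makes up 51%.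

Take the bond at the acetyl end of the ylide. The optimised structure has a C5-C9 distance of 2.27 Å at the transition state. The forecast of 2.55 Å for C5-C9 is 0.28 Å longer than the calculated value. For scale, the path ends with a C5-C9 distance of 1.56 Å at the product end of the path.

Now turn to the methylene end of the ylide. Here the saddle point shows a C1-C6 distance of 2.41 Å at the transition state. The forecast of 2.25 Å for C1-C6 is 0.16 Å shorter than the calculated value. For scale again, the path ends with a C1-C6 distance of 1.58 Å at the product end of the path. Side by side, C1-C6 at the transition state, 2.41 Å, is longer than C5-C9, 2.27 Å. The blind forecast that C1-C6 would be the shorter of the two does not hold.

Distances are one measure, and bond orders and charges are another. Here charges are IAO charges and bond orders are Wiberg bond orders in the IAO basis, at B3LYP-D3(BJ)/def2-SVP. What do the two new bonds look like in these terms? The calculation assigns a C5-C9 bond order of 0.34 at the transition state and a C1-C6 bond order of 0.25. And the two bonds of the old framework? You read a C9-C6 bond order of 1.54 and a C1-N3 bond order of 1.42. Put the new pair against each other: the bond order of C1-C6 at the transition state, 0.25, is smaller than that of C5-C9, 0.34. How far have they come? C5-C9 has made 30% of its change in bond order at the transition state, and C1-C6 has made 24% of its change in bond order. On average the two forming bonds stand at 27% of their change in bond order. The blind forecast that the transition state would be early holds: this is an early transition state.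

How much charge has crossed between the partners by then? Partner A has given up 0.19 e of charge at the transition state, and partner B has taken up 0.19 e of charge at the transition state.

That leaves the energies, and you need their terms before you read them. Here the level is ωB97M-V/def2-TZVP//B3LYP-D3(BJ)/def2-SVP in the gas phase and the energies are given in electronic energy, unless something else is named; a barrier is counted from the complex of the two partners. What separates the two ends of the step? The calculation has a reaction energy of -47.8 kcal/mol in electronic energy between the minima at the two ends of the path at ωB97M-V/def2-TZVP//B3LYP-D3(BJ)/def2-SVP in the gas phase. And the height of the pass, the last question of the hour? It comes out as a barrier of 4.2 kcal/mol in electronic energy above the complex of the two partners at ωB97M-V/def2-TZVP//B3LYP-D3(BJ)/def2-SVP in the gas phase. The blind forecast of 9.5 kcal/mol for the barrier in electronic energy above the complex of the two partners at ωB97M-V/def2-TZVP//B3LYP-D3(BJ)/def2-SVP in the gas phase lies 5.3 kcal/mol over the calculated value.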